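What exactly do people mean by "the barrier" of this step?

Take the bonds that have to be made and broken in `CC(C)OC[CH2:9][C:4](=O)[CH:2]=[N+:1]=[N-:8]>>CC(C)OC[CH2:9][CH:2]=[C:4]=O.[N:1]#[N:8]`: C9-C2 forms, C9-C4 breaks and C2-N1 breaks. C4-C2 rises to a double bond, and N1 and N8 leave as a nitrogen molecule. The methylene carbon C9 moves from C4 to C2. As drawn, from left to right, this step is a Wolff rearrangement.

How high is the saddle point on the way there? And is that height one number or several, once we change what we count and where we start?

We need a convention before any energy: unless something else is named, an energy here is an electronic energy at ωB97M-V/def2-TZVP on geometries from B3LYP-D3(BJ)/def2-SVP in the gas phase, and a barrier is counted from the reactant at its lowest located minimum.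

Begin with the bare electronic energy: the step faces a 32.4 kcal/mol barrier in electronic energy above the reactant at its lowest located minimum at ωB97M-V/def2-TZVP//B3LYP-D3(BJ)/def2-SVP in the gas phase. Next, zero-point energy enters, and the saddle point stands at a 28.6 kcal/mol barrier in electronic energy with zero-point energy above the reactant at its lowest located minimum at ωB97M-V/def2-TZVP//B3LYP-D3(BJ)/def2-SVP in the gas phase. Enthalpy is the next kind of energy, and for it the calculation has a 29.4 kcal/mol barrier in enthalpy above the reactant at its lowest located minimum at ωB97M-V/def2-TZVP//B3LYP-D3(BJ)/def2-SVP in the gas phase. Harmonic free energy comes next, with a 27.2 kcal/mol barrier in free energy (harmonic, 1 atm) above the reactant at its lowest located minimum at ωB97M-V/def2-TZVP//B3LYP-D3(BJ)/def2-SVP in the gas phase.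

Low modes need a word of their own. The treatment after Grimme gives each vibration an entropy between that of a harmonic oscillator and that of a free rotor, the softer the vibration the closer to the rotor, while zero-point energy and enthalpy stay harmonic. With that treatment the step has a 27.8 kcal/mol barrier in free energy (low modes after Grimme, 1 atm) above the reactant at its lowest located minimum at ωB97M-V/def2-TZVP//B3LYP-D3(BJ)/def2-SVP in the gas phase.

The standard state is the last setting to change. The harmonic free energy then comes out as a 27.2 kcal/mol barrier in free energy (harmonic, 1 M) above the reactant at its lowest located minimum at ωB97M-V/def2-TZVP//B3LYP-D3(BJ)/def2-SVP in the gas phase. With the low modes after Grimme, the same change brings a 27.8 kcal/mol barrier in free energy (low modes after Grimme, 1 M) above the reactant at its lowest located minimum at ωB97M-V/def2-TZVP//B3LYP-D3(BJ)/def2-SVP in the gas phase.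

All of these describe one and the same saddle point. From where is the barrier counted? A single molecule reacts here, so no partner enters the count. The path has a starting point of its own, and from there the step has a 32.9 kcal/mol barrier in electronic energy above the minimum at the reactant end of the path at ωB97M-V/def2-TZVP//B3LYP-D3(BJ)/def2-SVP in the gas phase.

Where does the step lead? The step has a reaction energy of -33.4 kcal/mol in electronic energy between the minima at the two ends of the path at ωB97M-V/def2-TZVP//B3LYP-D3(BJ)/def2-SVP in the gas phase. The calculation also finds a reaction energy of -23.1 kcal/mol in electronic energy between the minima at the two ends of the path at B3LYP-D3(BJ)/def2-SVP in the gas phase.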